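Question: how high is the barrier when `[N-:7]=[N+:5]=[O:4]` adds across the double bond of `[CH2:8]=[CH:2]C(=O)Oc1ccccc1`, and what does the transition state look like?

The forecaster could see the two drawn molecules, the product `O=C(Oc1ccccc1)[C@H:2]1[CH2:8][N:7]=[N:5][O:4]1`, the bonds that change, and the method to be used. It could see no energy, no distance and no bond order from the calculation. The drawings themselves say this much. Partner A is `[N-:7]=[N+:5]=[O:4]`, which bears O4, N5 and N7, and partner B is `[CH2:8]=[CH:2]C(=O)Oc1ccccc1`, which bears C2 and C8. O4-C2 forms and N7-C8 forms, and a ring of five atoms closes that holds one oxygen, two nitrogens and two carbons. C2 is the carbon that carries the phenyl ester group, and C8 is the methylene end of the alkene. At the transition state the reacting atoms form a ring of five atoms, and the arrangement treated is the one with the ester carbonyl group s-cis to the reacting double bond.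

From there the forecaster reasoned toward a barrier. It thought of the three-atom partner as a very stable and reluctant reagent, so its climb should lie above that of more willing reagents of the same kind. The forecaster argued that the ester group polarises the alkene, and it thought that this would take something off the climb. For the geometry, the forecaster judged the terminal nitrogen to be the nucleophilic end (probably a mistake, as in nitrous oxide that end is usually taken to be the oxygen) and the methylene carbon to be the electrophilic one, so their contact should be the tighter of the two at the saddle point. On that same premise, the oxygen end was thought to be the weaker nucleophile, and its contact with the ester-bearing carbon should therefore stay longer. The forecaster reasoned that both separations would lie between a finished bond and a mere contact, so the transition state should be neither early nor late but central.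

Now the calculation, beginning with geometry. The optimised saddle point has a single imaginary frequency of 490i cm-1, and the path runs in one stage. On the nitrogen side it shows an N7-C8 distance of 1.91 Å at the transition state, against an N7-C8 distance of 1.47 Å at the product end of the path. For this contact, the blind forecast of 2.05 Å for N7-C8 at the transition state came out 0.14 Å too long, which counts as a hit. On the oxygen side the structure has an O4-C2 distance of 2.11 Å, and the finished ring has an O4-C2 distance of 1.44 Å at the product end of the path. The blind forecast of 2.35 Å for O4-C2 at the transition state came out 0.24 Å too long.

How far have the two bonds come? A word on definitions: the charges are IAO charges and the bond orders are of Wiberg's kind, in the IAO basis, at B3LYP-D3(BJ)/def2-SVP. By that count N7-C8 has made 51% of its change in bond order at the transition state, and O4-C2 has made 34% of its change in bond order. Across the pair, on average the two forming bonds stand at 43% of their change in bond order. As to where the saddle point lies along the way, the blind forecast that the transition state would be central holds: the transition state is central.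

The energy remains. By convention, barriers are counted from the separated molecules; unless something else is named they are given in electronic energy, in the gas phase, at M06-2X/def2-TZVP//B3LYP-D3(BJ)/def2-SVP. The ring closure comes with a reaction energy of -6.9 kcal/mol in electronic energy between the separate, relaxed molecules of the two sides at M06-2X/def2-TZVP//B3LYP-D3(BJ)/def2-SVP in the gas phase. Reaching the saddle point costs a barrier in electronic energy above the separated molecules at M06-2X/def2-TZVP//B3LYP-D3(BJ)/def2-SVP in the gas phase that comes to 30.5 kcal/mol. On the height of the climb, the blind forecast of 27.0 kcal/mol for the barrier in electronic energy above the separated molecules at M06-2X/def2-TZVP//B3LYP-D3(BJ)/def2-SVP in the gas phase came out 3.5 kcal/mol too low.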